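`C[C:8]#[N+:5][CH-:7]/[C:2](C)=[N:9]/C1CCCC1`

The drawing places a methyl group on C8, a second methyl group on C2 and a cyclopentyl group on N9: `C[C:8]#[N+:5][CH-:7]/[C:2](C)=[N:9]/C1CCCC1>>C[c:8]1[n:5][cH:7][c:2](C)[n:9]1C1CCCC1`. The step drawn here, read from left to right, is a ring closure of a C-imidoyl nitrile ylide to an imidazole. The reactant is an open chain whose reacting atoms run in the order C8, N5, C7, C2, N9. C8 is triply bonded to N5, which carries the formal positive charge. C7, the other neighbour of N5, bears one hydrogen and the formal negative charge; it is singly bonded to C2, and C2 is doubly bonded to N9. The two ends of this chain are C8 and N9, and the one new bond, C8-N9, closes a five-membered ring. In the product drawn with localised bonds, C8-N5 drops to a double bond, C7-C2 rises to a double bond and C2-N9 drops to a single bond. N9 then has three bonds to carbon, N5 has two, and the product carries no formal charges. The barriers told here are electronic energies, all at B3LYP-D3(BJ)/def2-SVP; nothing was optimised in a solvent model: the gas-phase geometries are kept, and the energy in such a model is computed on them as they are; barriers are heights above the reactant at its lowest located minimum. This step has a barrier of 1.3 kcal/mol in the gas phase and one of 2.2 kcal/mol in a conductor-like polarizable continuum model of acetonitrile, and the shift is +0.9 kcal/mol. Looking at all 64 counted steps of this class, the median shift of the barrier is +0.9 kcal/mol; eight of ten lie between +0.4 kcal/mol and +1.3 kcal/mol; this step, itself counted, lies within that span. When a further step of the class is taken up, to get the barrier in the conductor-like model of acetonitrile, add 0.9 kcal/mol to the one in the gas phase, plus or minus 0.5 kcal/mol, the span's greatest distance from the median; no error of a continuum model is in that margin, only the spread of the shift; with 0.5 kcal/mol of margin on 0.9 kcal/mol, eight cases of ten share the sign of the shift, while its size runs from +0.4 kcal/mol to +1.3 kcal/mol. For the step at hand, 1.3 kcal/mol plus 0.9 kcal/mol gives 2.2 kcal/mol, the very value computed in the conductor-like model of acetonitrile, to the tenth; the barrier in the gas phase, left as it is, lies 0.9 kcal/mol from the value computed in the conductor-like model of acetonitrile.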